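Let us stay at the reactant end of the path for a while and look at what is on the board: `CCC(=O)[C:2]#[N+:9][N-:8]C.c1csc([CH:5]=[O:7])c1>>CCC(=O)[C:2]1=[N:9][N:8](C)[C@@H:5](c2cccs2)[O:7]1`.

We read the left side atom by atom. C2 carries a ketone carbonyl group with its ethyl group, and a triple bond joins C2 to N9. N9 bears a formal positive charge. Its neighbour N8 bears a formal negative charge and a methyl group. The second molecule is an aldehyde: C5 carries one hydrogen and a thiophene ring, attached at the ring carbon next to sulfur, and a double bond joins C5 to O7.

Now we cross the arrow. O7 has a new partner in C2, and N8 has a new partner in C5. Two bonds form, C2-O7 and N8-C5. The drawn product holds a new five-membered ring. C2-N9 is drawn triple on the left and double on the right, and O7-C5 drops to a single bond. Both nitrogens are neutral as drawn on the right, and C5 now carries four different groups. The ketone carbonyl group, the methyl group and the thiophene ring stand on both sides alike.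

The step drawn here, read from left to right, is a 1,3-dipolar cycloaddition of a nitrile imine to a carbonyl group.

We fix our terms for the walk along the path: here the level is B3LYP-D3(BJ)/def2-SVP in the gas phase, energies are told in electronic energy and a barrier is measured from the complex of the two partners, save where something else is named. For the bonds, the bond orders are of Wiberg's kind, in the IAO basis and the charges are IAO charges.

We put a finger on C2 and O7, and on N8 and C5, the two pairs of atoms that the new bonds will join. 24% into the stretch of the path in which the bonds change, the electronic energy at B3LYP-D3(BJ)/def2-SVP in the gas phase stands at 9.4 kcal/mol above the complex of the two partners; C2-O7 is 2.35 Å long (bond order 0.09), N8-C5 is 2.37 Å long (0.14).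

Where does the transition state lie? The transition state comes at 47% of the stretch of the path in which the bonds change.

How high does it stand? The calculation gives a 12.2 kcal/mol barrier at B3LYP-D3(BJ)/def2-SVP in the gas phase, in electronic energy, above the complex of the two partners. Beside it stands a 14.0 kcal/mol barrier at ωB97M-V/def2-TZVP//B3LYP-D3(BJ)/def2-SVP in the gas phase, in electronic energy, above the complex of the two partners.

How far have the bond changes come at that saddle point? Judged by how far the bond changes have come at the transition state, 28% on average (under 40% early, over 60% late), the transition state is early; the per cent of the stretch says where it lies on the way, which is another measure. The path runs in one stage.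

Our finger goes to C2-O7 and N8-C5 again. 50% into the stretch of the path in which the bonds change, the electronic energy at B3LYP-D3(BJ)/def2-SVP in the gas phase stands at 12.1 kcal/mol above the complex of the two partners; C2-O7 is 2.02 Å long (bond order 0.30), N8-C5 is 2.14 Å long (0.32). At 50% of that stretch the path is not yet at its end: the energy there lies 44.5 kcal/mol above the minimum at the product end of the path. For the whole step we write down a reaction energy of -32.4 kcal/mol at B3LYP-D3(BJ)/def2-SVP in the gas phase, in electronic energy, between the minima at the two ends of the path.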